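`C[C@@H:6](c1ccoc1)[OH:4].C/[CH:3]=[N:7]/C`

Let us start with what sits on the reacting atoms. C6 carries a methyl group, a furan ring, the hydroxyl oxygen O4 and the hydrogen H6, and O4 carries H4. In the partner, C3 carries a methyl group and one hydrogen of its own, it is double-bonded to N7, and N7 carries a methyl group. We write the whole thing on the board: `C[C@@H:6](c1ccoc1)[OH:4].C/[CH:3]=[N:7]/C>>C[C:6](c1ccoc1)=[O:4].C[CH2:3][NH:7]C`.

As drawn, from left to right, this step is an uncatalysed transfer of two hydrogens from an alcohol to an imine.

We read the changes off the drawing. H6-C6 breaks and O4-H4 breaks. H6-C3 forms and H4-N7 forms. C6-O4 rises to a double bond, and C3-N7 drops to a single bond.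

What would one make of this from the structures alone? The forecaster pictured one cyclic transition state with both hydrogens in flight. It reasoned that a hydride shift to a neutral carbon would find help only in the accompanying proton transfer. The furan ring on C6 should assist a little by stabilising positive character as the hydride departs. The forecaster thought the methyl groups on C3 and N7 would slightly disfavour hydride addition. For the overall energy, the forecaster reasoned that saturating an imine would release more energy than saturating a ketone, so that the transfer should run downhill. It also expected conjugation of the new carbonyl with the furan ring to add stabilisation on the product side.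

Now we want a height for the climb. Energies are given in electronic energy at ωB97M-V/def2-TZVP//B3LYP-D3(BJ)/def2-SVP in the gas phase, unless something else is named, and a barrier is counted from the separated molecules. The calculation arrives at a barrier in electronic energy above the separated molecules at ωB97M-V/def2-TZVP//B3LYP-D3(BJ)/def2-SVP in the gas phase that comes to 26.9 kcal/mol. The blind forecast of 35.0 kcal/mol for the barrier in electronic energy above the separated molecules at ωB97M-V/def2-TZVP//B3LYP-D3(BJ)/def2-SVP in the gas phase lies 8.1 kcal/mol over the calculated value.

That is one way of quoting this saddle point, so let us walk through the others. Zero-point energy comes next, and the same saddle point has a barrier in electronic energy with zero-point energy above the separated molecules at ωB97M-V/def2-TZVP//B3LYP-D3(BJ)/def2-SVP in the gas phase that comes to 25.0 kcal/mol.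

The enthalpy of activation is the heat content of the saddle point minus that of the separated molecules, with zero-point and thermal energy included. On that footing we have a barrier in enthalpy above the separated molecules at ωB97M-V/def2-TZVP//B3LYP-D3(BJ)/def2-SVP in the gas phase that comes to 24.4 kcal/mol.

Free energy is the next stop, with a barrier in free energy (harmonic, 1 atm) above the separated molecules at ωB97M-V/def2-TZVP//B3LYP-D3(BJ)/def2-SVP in the gas phase that comes to 37.5 kcal/mol. The treatment of the low modes brings us to a barrier in free energy (low modes after Grimme, 1 atm) above the separated molecules at ωB97M-V/def2-TZVP//B3LYP-D3(BJ)/def2-SVP in the gas phase that comes to 38.1 kcal/mol. The standard state is the final variation, and here we write down a barrier in free energy (harmonic, 1 M) above the separated molecules at ωB97M-V/def2-TZVP//B3LYP-D3(BJ)/def2-SVP in the gas phase that comes to 35.6 kcal/mol and a barrier in free energy (low modes after Grimme, 1 M) above the separated molecules at ωB97M-V/def2-TZVP//B3LYP-D3(BJ)/def2-SVP in the gas phase that comes to 36.2 kcal/mol.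

Now we follow the step to where it leads. The path ends on a -4.6 kcal/mol reaction energy in electronic energy between the minima at the two ends of the path at ωB97M-V/def2-TZVP//B3LYP-D3(BJ)/def2-SVP in the gas phase. We also note a -5.3 kcal/mol reaction energy in electronic energy between the minima at the two ends of the path at B3LYP-D3(BJ)/def2-SVP in the gas phase. The separated molecules show a -9.7 kcal/mol reaction energy in electronic energy between the separate, relaxed molecules of the two sides at ωB97M-V/def2-TZVP//B3LYP-D3(BJ)/def2-SVP in the gas phase. The blind forecast of -9.0 kcal/mol for the reaction energy in electronic energy between the separate, relaxed molecules of the two sides at ωB97M-V/def2-TZVP//B3LYP-D3(BJ)/def2-SVP in the gas phase lies 0.7 kcal/mol over the calculated value and counts as a hit.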